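I begin with the bonds in the drawn step, `COc1ccc([C@:3]2([N+:1](=[O:7])[O-:6])CC[CH2:5]2)cc1>>COc1ccc([C:3]2=[CH:5]CC2)cc1.[N:1](=[O:7])[OH:6]`. H5-O6 forms. H5-C5 breaks. C3-N1 breaks. The step drawn here, read from left to right, is a five-centre loss of nitrous acid from a nitroalkane.

Now I read the groups. The reactant holds a four-membered carbon ring. C3 belongs to that ring and carries two groups: the nitro group and the benzene ring with its methoxy group. C5 is the ring neighbour of C3 and holds H5. O6 is a nitro oxygen on N1. So H5 has to travel from C5 to O6, while N1 leaves C3. C5-C3 rises to a double bond.

That leaves me with clear questions. Does C3-N1 open before H5 moves, or do all three bonds change in concert? How far has each bond come at the transition state?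

I go to the geometry. The transition state has lengths of 1.32 Å for H5-O6 and 1.30 Å for H5-C5 and 2.46 Å for C3-N1 at the transition state. I compare it with the start of the path, which has a C3-N1 distance of 1.55 Å at the reactant end of the path and an H5-C5 distance of 1.10 Å.

Distances alone leave me short of a measure of progress, so I turn to bond orders. By bond order is meant the Wiberg bond order in the IAO basis, by charge the IAO charge, at B3LYP-D3(BJ)/def2-SVP. I take the carbon-nitrogen bond: C3-N1 has covered 84% of the way to its product bond order at the transition state. For the two bonds to H5, H5-C5 has covered 51% of the way to its product bond order and H5-O6 has covered 46% of the way to its product bond order. I can now settle the sequence. Along the path H5-C5 lags behind C3-N1. Along the path H5-C5 and H5-O6 change together. The path has a single stage, and the step has a synchronicity of 0.80 at the transition state. The transition state is late.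

What does the travelling H5 carry? I find 0.15 e on H5 at the reactant end of the path and 0.27 e on H5 at the transition state.

How high is the pass? Unless something else is named, an energy here is an electronic energy at ωB97M-V/def2-TZVP on geometries from B3LYP-D3(BJ)/def2-SVP in the gas phase and a barrier is counted from the reactant at its lowest located minimum. The calculation gives a 45.6 kcal/mol barrier above the reactant at its lowest located minimum, in electronic energy at ωB97M-V/def2-TZVP//B3LYP-D3(BJ)/def2-SVP in the gas phase.

Where does the step end? I close it with a reaction energy of 21.9 kcal/mol between the separate, relaxed molecules of the two sides, in electronic energy at ωB97M-V/def2-TZVP//B3LYP-D3(BJ)/def2-SVP in the gas phase.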